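`F[C:5]([CH:6]=[CH2:9])=[CH2:4].O=C[CH:1]=[CH2:7]>>O=C[C@H:1]1[CH2:4][C:5](F)=[CH:6][CH2:9][CH2:7]1`

`CS(=O)(=O)[C:5]([CH:6]=[CH2:9])=[CH2:4].O=C[CH:1]=[CH2:7]>>CS(=O)(=O)[C:5]1=[CH:6][CH2:9][CH2:7][C@@H:1](C=O)[CH2:4]1`

Taken from left to right as drawn, the one reaction is a Diels-Alder reaction and so is the other.

One group is changed between the two reactions: the fluoro member carries a fluorine atom on C5, and the methylsulfonyl member carries a methylsulfonyl group there, bound to C5 through its sulfur atom. On the left-hand side of each reaction stand two separate molecules. One is a diene, the four-carbon chain C4, C5, C6, C9, with the double bonds C5-C4 and C9-C6. The other is a three-carbon aldehyde with the double bond C7-C1 and its formyl group on C1. On the right-hand side stands one molecule, a six-membered ring that runs C1, C4, C5, C6, C9, C7. In both members two new bonds form, C9-C7 and C4-C1. Gone are the double bonds C5-C4, C9-C6 and C7-C1: each drops to a single bond, and C6-C5 rises to a double bond. On both sides the changed group sits on C5, an atom whose own ring bonds change, and next to C4, one of the two carbons of the diene that gain a new bond.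

Neither the level nor the medium changes: each number is a reaction energy at B3LYP-D3(BJ)/def2-SVP in the gas phase; for both members the reaction energy is taken between the separate, relaxed molecules of the two sides, right-hand side less left-hand side; lower means further towards the negative; at 1.0 kcal/mol or less apart, two reaction energies are too close to call; structures are not part of the comparison: reactants and products are those of B3LYP-D3(BJ)/def2-SVP, and so are the harmonic frequencies; each free energy is that of ideal gases at 1 atm and 298.15 K; a product that is one molecule has less free motion than the two reactants had, and only the free energy counts that loss of entropy.

For the reaction energy in electronic energy the calculation returns -45.0 kcal/mol for the fluoro member and -49.7 kcal/mol for the methylsulfonyl member: the methylsulfonyl member is lower in reaction energy by 4.7 kcal/mol.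

Taken in free energy, the reaction energy is -26.5 kcal/mol in the fluoro member's case and -31.3 kcal/mol in the methylsulfonyl member's, so that the methylsulfonyl member lies 4.8 kcal/mol lower.

Run the methylsulfonyl member's reaction forwards and the fluoro member's backwards, on paper: the energy of that exchange is the methylsulfonyl member's reaction energy less the fluoro member's.

On going from electronic energy to free energy the reaction energy of the fluoro member shifts by +18.5 kcal/mol, the one of the methylsulfonyl member by +18.4 kcal/mol; the difference was -4.7 kcal/mol and becomes -4.8 kcal/mol: a change of 0.1 kcal/mol.

For this class the count runs over 3,577 pairs, which draw on 3,821 reactions: this change of the kind of energy shifts a reaction energy by 18.9 kcal/mol and the difference within a pair by 0.4 kcal/mol, median sizes; in eight pairs out of ten the difference changes by at most 0.8 kcal/mol; a lower member can be named in electronic energy in 2,301 pairs: in free energy the same member is lower in 2,071, the other in none, and the call is too close in 230; that count includes this pair.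

Looking ahead to the next pair of this class, the difference in electronic energy is kept as the estimate in free energy, with 0.8 kcal/mol either way covering eight cases out of ten; the ranking is kept in 2,071 of 2,301 ranked pairs; the 0.4 kcal/mol of a difference compares with 18.9 kcal/mol for a reaction energy on its own: at least double; the 0.8 kcal/mol reflects how the differences scatter, not how accurate the harmonic treatment is.

Held against that rule, this pair's difference changes by 0.1 kcal/mol, within the rule's 0.8 kcal/mol; in electronic energy as in free energy, the lower reaction energy belongs to the methylsulfonyl member.

How often such an estimate holds was counted on some computed cases of the class; for further cases it may hold less often.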